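`COC(=O)[N:9]=[N+:5]=[N-:7].C[C:1](C1CC1)=[CH2:3]`

The forecaster thought first of the azide on the left, reactive with its ester group on N9. The step as drawn is `COC(=O)[N:9]=[N+:5]=[N-:7].C[C:1](C1CC1)=[CH2:3]>>COC(=O)[N:9]1[N:5]=[N:7][CH2:3][C@:1]1(C)C1CC1`. The step drawn here, read from left to right, is a 1,3-dipolar cycloaddition of an azide to an alkene. Partner A is `COC(=O)[N:9]=[N+:5]=[N-:7]`, which bears N5, N7 and N9, and partner B is `[CH2:3]=[C:1](C)C1CC1`, which bears C1 and C3. Reading the drawing, N9 carries the ester group, N7 is the terminal nitrogen of the azide chain and N5 sits between them. On the alkene, C1 carries a methyl group and a cyclopropyl group, while C3 is a bare methylene end. Two bonds form, N9-C1 and N7-C3, and they close a five-membered ring of N9, N5, N7, C3 and C1. C1-C3 drops to a single bond, N9-N5 drops to a single bond, and C1 ends up as a quaternary centre.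

The forecaster reasoned that the ester group on N9 would lower the acceptor orbital of the azide. That should make the climb somewhat easier than for an azide with a plain alkyl group. It expected the new quaternary centre at C1 to add to that climb. The forecaster reasoned next that the cyclopropyl group would help a cationic centre developing on C1. N7-C3 should then be the shorter of the new bonds, and N9-C1 should be the longer one. The forecaster concluded that the transition state would be central, with both bonds partly formed and unevenly so.

Now for the calculation. Here the level is ωB97M-V/def2-TZVP//B3LYP-D3(BJ)/def2-SVP in the gas phase, energies are told in electronic energy and a barrier is measured from the complex of the two partners, save where something else is named. Does anything stop along the way between the two ends? The path has a single stage. How high is the climb from the complex to the saddle point? With the saddle point and the minima on both sides kept as optimised at B3LYP-D3(BJ)/def2-SVP, the barrier in electronic energy above the complex of the two partners in the gas phase comes to 17.3 kcal/mol at B3LYP-D3(BJ)/def2-SVP, 21.4 kcal/mol at M06-2X/6-31G(d), 18.5 kcal/mol at PBE0-D3(BJ)/def2-TZVP, 21.4 kcal/mol at ωB97X-D/def2-SVP and 22.5 kcal/mol at ωB97M-V/def2-TZVP. The blind forecast of 19.0 kcal/mol for the barrier in electronic energy above the complex of the two partners at ωB97M-V/def2-TZVP//B3LYP-D3(BJ)/def2-SVP in the gas phase turned out 3.5 kcal/mol too low. Over the whole step the calculation gives a -28.3 kcal/mol reaction energy between the minima at the two ends of the path, in electronic energy at ωB97M-V/def2-TZVP//B3LYP-D3(BJ)/def2-SVP in the gas phase.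

What do the new bonds look like at the saddle point? The optimised structure has N9-C1 at 2.26 Å at the transition state. The forecast of 2.45 Å for N9-C1 turned out 0.19 Å too long. The other new bond comes in with N7-C3 at 2.13 Å. The forecast of 2.05 Å for N7-C3 turned out 0.08 Å too short, which counts as a hit. The finished ring has N9-C1 at 1.49 Å at the product end of the path and N7-C3 at 1.47 Å.

How do the frontier orbitals of the two partners sit? Partner B offers the HOMO of partner B at -6.6 eV at B3LYP-D3(BJ)/def2-SVP, and partner A offers the LUMO of partner A at -1.5 eV at B3LYP-D3(BJ)/def2-SVP. Set side by side, the gap from the HOMO of partner B to the LUMO of partner A at B3LYP-D3(BJ)/def2-SVP, 5.1 eV, is smaller than the gap from the HOMO of partner A to the LUMO of partner B at B3LYP-D3(BJ)/def2-SVP, 8.6 eV.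

For the bonding itself, the bond orders are of Wiberg's kind, in the IAO basis and the charges are IAO charges, at B3LYP-D3(BJ)/def2-SVP. The transition state carries a bond order of 0.23 for N9-C1 at the transition state and a bond order of 0.38 for N7-C3. Within the partners, the same structure holds a bond order of 1.34 for N9-N5, a bond order of 1.51 for C1-C3 and a bond order of 2.14 for N5-N7. How much charge has passed between the partners by then? Partner A has taken up 0.17 e of charge at the transition state, and partner B has given up 0.17 e of charge at the transition state.

The remaining question is where on the path the saddle point lies. N9-C1 has made 25% of its change in bond order at the transition state, and N7-C3 has made 37% of its change in bond order. The two forming bonds have made 31% of their change in bond order on average, with a synchronicity of 0.80 at the transition state. The blind forecast that the transition state would be central does not hold: this is an early transition state.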